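How high is the barrier to turning the amide group on this substituted purine? The structure is `c1cc(Cl)ccc1CNc1c2ncn(C(C)C)c2n[c:1]([NH:6][C:4]([CH2:5]C(C)C)=[O:2])[n:3]1`. The motion is a turn about the bond from carbon to nitrogen of an N-aryl amide. The bond C4-N6 serves as the axis. Carbonyl carbon C4 carries O2 and the methylene carbon C5, which begins an isobutyl group. Amide nitrogen N6 carries H6 and the ring carbon C1, which stands between N3 and a second ring nitrogen of the pyrimidine part of the purine. Farther from the axis, the ring carbon bonded to N3 bears a chlorobenzylamino group, and a nitrogen of the imidazole part bears an isopropyl group. Both geometries and energies stem from OrbMol v2 (a neural network potential). The drawing fixes the connections and leaves the shape open. Which group on N6 faces O2 at each stage? How far do the torsion angles travel? Does C4-N6 stretch at the top of the barrier, and does N6 stay flat there? How much energy separates the two ends of the path?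

H6 and C1 trade places: H6 is on the side of O2 in the starting form, C1 in the final form. The dihedral angle O2-C4-N6-H6 goes from about 5° in the starting form to 84° at the top of the barrier and to about 175° in the final form. At the top of the barrier the torsion angle O2-C4-N6-C1 comes to -58°; it is about -175° in the starting form and about 0° in the final form. At the top of the barrier both groups on N6 lean toward O2, one on each face of the carbonyl plane. C4-N6 is 1.39 Å in the starting form, 1.45 Å at the top of the barrier and 1.38 Å in the final form. At the top of the barrier the total of the bond angles around N6 comes to about 350°; it is 360° in the starting form and 360° in the final form. The carbonyl group and its carbon neighbour complete the local picture. C4-O2 runs from 1.22 Å through 1.20 Å at the top of the barrier to 1.21 Å. C4-C5 moves from 1.51 Å through 1.50 Å at the top of the barrier to 1.52 Å. On the aryl side of the nitrogen, the ring also takes part. The departure from flat about N6-C1 is about 5° in the starting form, about 25° at the top of the barrier and about 10° in the final form. C5-C4 turns as well on the way.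

Gas-phase electronic energy is meant, measured from the starting minimum, except where stated. The rotation requires a climb of 10.8 kcal/mol in electronic energy to the saddle point. A single initial conformer stands behind the barrier. Counted from the start, the final form is 1.5 kcal/mol higher in electronic energy. The path has a return barrier of 9.3 kcal/mol in electronic energy. Just one of the two paths over the top was computed. The same crossing carries a free energy barrier of 10.3 kcal/mol at 298 K (Grimme's treatment of low modes). In free energy at 298 K, the end minus the start is 1.0 kcal/mol. The potential imitates ωB97M-V in def2-TZVPD.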